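Take the step as drawn, `C=C/[CH:3]=[N+:4](\C)[CH2-:6].C/[CH:1]=[CH:8]\CC#N>>C=C[C@H:3]1[N:4](C)[CH2:6][C@H:1](C)[C@@H:8]1CC#N`, and read off what sits on the reacting atoms. C3 carries a vinyl group and a hydrogen, and it is joined by a double bond to N4. N4 carries a methyl group and the formal positive charge. C6, a methylene end, is joined to N4 by a single bond and carries the formal negative charge. So the left-hand partner has a vinyl-bearing carbon at one end of the chain C3, N4, C6 and a plain methylene carbon at the other. On the alkene, C1 carries a methyl group and C8 a methylene joined to a cyano group; each of these two alkene carbons also keeps one hydrogen. The cyano group stands outside the reacting atoms, one carbon away from C8.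

As drawn, from left to right, this step is a 1,3-dipolar cycloaddition of an azomethine ylide to an alkene.

Two bonds form, C3-C8 and C6-C1. With C3 tied to C8 and C6 tied to C1, the vinyl group and the cyano-bearing side chain land on neighbouring ring carbons, and the methyl group lands on the ring carbon next to C6. The ring that closes has five atoms: C3, N4, C6, C1 and C8. C3-N4 drops to a single bond, and C8-C1 drops to a single bond. The transition state on this path is the exo one, with the methyl group as the reference group on the alkene.

Now to the path itself. What follows is electronic energy at B3LYP-D3(BJ)/def2-SVP in the gas phase, with each barrier counted from the complex of the two partners, wherever nothing else is named. The bond orders are of Wiberg's kind, in the IAO basis. The atom pairs to watch are C3 with C8 and C6 with C1. 3% into the stretch of the path in which the bonds change, the electronic energy at B3LYP-D3(BJ)/def2-SVP in the gas phase stands at 1.4 kcal/mol above the complex of the two partners; C3-C8 is 2.79 Å long (bond order 0.07), C6-C1 is 2.76 Å long (0.09).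

Where does the transition state lie? The transition state is reached at 32% of the stretch of the path in which the bonds change. And how high does it stand? The calculation gives a barrier of 3.3 kcal/mol at B3LYP-D3(BJ)/def2-SVP in the gas phase, in electronic energy, above the complex of the two partners, next to a barrier of 4.4 kcal/mol at ωB97M-V/def2-TZVP//B3LYP-D3(BJ)/def2-SVP in the gas phase, in electronic energy, above the complex of the two partners. How far have the forming bonds come there? Early or late is judged here by the bond orders: on average the two forming bonds have come 23% of their way at the transition state (early under 40%, late over 60%), which makes it early; the place on the way, in per cent of the stretch, is a second measure. Along the path the bonds change in one stage.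

How long are C3-C8 and C6-C1 near the close of the stretch? 99% into the stretch of the path in which the bonds change, the electronic energy at B3LYP-D3(BJ)/def2-SVP in the gas phase stands at 38.3 kcal/mol below the complex of the two partners; C3-C8 is 1.76 Å long (bond order 0.86), C6-C1 is 1.59 Å long (0.95). The point at 99% of that stretch is not the path's end: its energy stands 10.2 kcal/mol above the minimum at the product end of the path. The step as a whole has a reaction energy of -48.5 kcal/mol at B3LYP-D3(BJ)/def2-SVP in the gas phase, in electronic energy, between the minima at the two ends of the path. For steps of this kind the more reliable ωB97M-V/def2-TZVP puts the reaction energy about 9 kcal/mol lower than B3LYP-D3(BJ)/def2-SVP does, which would make it about -58 kcal/mol for this step.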